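`C1CCC([C@@H:8]2[N:4]=[CH:9][CH2:3]2)C1>>C1CCC(/[CH:8]=[N:4]/[CH:9]=[CH2:3])C1`

`Fc1ccc([C@@H:8]2[CH2:3][CH:9]=[N:4]2)cc1>>Fc1ccc(/[CH:8]=[N:4]/[CH:9]=[CH2:3])cc1`

One class holds both reactions shown: taken from left to right as drawn, either one is a four-electron ring opening of a 1-azetine.

Both members share one core of four atoms. The left-hand side of each is a four-membered ring of three carbons and one nitrogen, with one double bond inside the ring. Around that ring the atoms stand in the order C3, C8, N4, C9, and the double bond joins C9 to N4. The right-hand side of each is an open chain with no ring: C8, N4, C9 and C3 stand in a row, with two double bonds and a single bond between them. From left to right, C3-C8 breaks. N4-C8 rises to a double bond, C3-C9 rises to a double bond, and C9-N4 drops to a single bond. One group is changed from one member to the other, and it is the group on C8: a cyclopentyl group in the cyclopentyl member, a 4-fluorophenyl group in the 4-fluorophenyl member. On both sides of each reaction this group is bonded directly to C8, an atom whose bonds change. It stands on a ring carbon on the left-hand side and on the end of the chain on the right-hand side.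

Lower means further towards the negative; at 1.0 kcal/mol or less apart, two reaction energies are too close to call; either member's reaction energy is a difference between the reactant and the product, each at its lowest located minimum: right-hand side less left-hand side; the four numbers rest on the structures optimised at B3LYP-D3(BJ)/def2-SVP; the four reaction energies are electronic energies, computed for the gas phase.

At M06-2X/def2-TZVP the reaction energy of the cyclopentyl member is -7.4 kcal/mol and that of the 4-fluorophenyl member -12.0 kcal/mol: a difference of 4.6 kcal/mol, and the 4-fluorophenyl member lies lower.

Taken at ωB97M-V/def2-TZVP, the reaction energy is -5.7 kcal/mol in the cyclopentyl member's case and -9.6 kcal/mol in the 4-fluorophenyl member's: a difference of 3.9 kcal/mol, and the 4-fluorophenyl member lies lower.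

On paper, the 4-fluorophenyl member's reaction forwards and the cyclopentyl member's backwards add up to an exchange, whose energy is the 4-fluorophenyl member's reaction energy less the cyclopentyl member's.

Between M06-2X/def2-TZVP and ωB97M-V/def2-TZVP the shifts in reaction energy are +1.7 kcal/mol for the cyclopentyl member, +2.4 kcal/mol for the 4-fluorophenyl member; the difference between the two changes by 0.7 kcal/mol, from -4.6 kcal/mol to -3.9 kcal/mol.

The count for this class covers 399 pairs built from 336 reactions: signs aside, the median is 2.1 kcal/mol for a reaction energy's shift and 0.2 kcal/mol for a difference's change, and 0.6 kcal/mol bounds the change in eight pairs out of ten; a lower member can be named at M06-2X/def2-TZVP in 296 pairs: at ωB97M-V/def2-TZVP the same member is lower in 273, the other in none, and the call is too close in 23; this pair was itself counted.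

In the case of one more pair from this class, the difference at M06-2X/def2-TZVP serves as the estimate at ωB97M-V/def2-TZVP, to within 0.6 kcal/mol eight times out of ten; of the 296 ranked pairs the ranking survives in 273; one reaction energy alone shifts by 2.1 kcal/mol in the median, at least double the 0.2 kcal/mol of a difference; the counts compare one setting with the other and give no verdict on either level.

This pair: a change of 0.7 kcal/mol in the difference, outside the 0.6 kcal/mol that covers eight pairs in ten; the ranking is the same both times: the 4-fluorophenyl member lies lower at M06-2X/def2-TZVP and at ωB97M-V/def2-TZVP.

How often such an estimate holds was counted on some computed cases of the class; for further cases it may hold less often.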